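Class, start with the drawing and see what sits on the reacting atoms: `CCO[C:6]1=[CH:9][CH:8]=[CH:1][C:7](C)(C)[S:3]1>>CCO[C:6](/[CH:9]=[CH:8]\[CH:1]=[C:7](C)C)=[S:3]`. C6 carries the ethoxy group and is bonded to S3 in the ring. C7 carries two methyl groups, and it is bonded to S3 on one side and to C1 on the other. The reactant has a six-membered ring. The step drawn here, read from left to right, is a six-electron ring opening of a 2H-thiopyran, in which the bond from sulfur to the saturated ring carbon breaks, to an open-chain thiocarbonyl compound with a cis middle double bond. What changes when you compare the two sides? S3-C7 breaks. S3-C6 rises to a double bond, and so do C7-C1 and C8-C9. C1-C8 drops to a single bond, and C9-C6 drops to a single bond.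

What would you predict from the structures alone? The forecaster reasoned that no intermediate was possible here. It reasoned that the break at S3-C7 and the shift of the two pi bonds would pass through one cyclic transition state, so the path should run in a single stage. The forecaster argued that the ethoxy group on C6 should stabilize the new thiocarbonyl by donating its lone pair. It expected the two methyl groups to leave a comparatively stable alkene at C7-C1, and it expected both effects to lower the barrier. The forecaster thought that sulfur would bond poorly to carbon in a double bond, so the thiocarbonyl should be a weak sink for the electrons. It expected a late transition state, closer to the open chain than to the ring.

Now walk the path from the reactant end. What follows is electronic energy at B3LYP-D3(BJ)/def2-SVP in the gas phase wherever nothing else is named, with each barrier counted from the minimum at the reactant end of the path. Bond orders are Wiberg bond orders in the IAO basis. Keep your eye on S3-C7: 27% into the stretch of the path in which the bonds change, the electronic energy at B3LYP-D3(BJ)/def2-SVP in the gas phase stands at 10.5 kcal/mol above the minimum at the reactant end of the path; S3-C7 is 2.17 Å long (bond order 0.75).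

Where does the transition state lie? The transition state lies at 58% of the stretch of the path in which the bonds change. What does S3-C7 look like there? 58% into the stretch of the path in which the bonds change, the electronic energy at B3LYP-D3(BJ)/def2-SVP in the gas phase stands at 15.4 kcal/mol above the minimum at the reactant end of the path; S3-C7 is 2.46 Å long (bond order 0.38). On the place of the saddle point, the blind forecast that the transition state would be late holds: judged by how far the bond changes have come, the transition state is late.

How high is that saddle point? The calculation gives a 23.0 kcal/mol barrier in electronic energy above the minimum at the reactant end of the path at ωB97M-V/def2-TZVP//B3LYP-D3(BJ)/def2-SVP in the gas phase. The path itself has a 15.4 kcal/mol barrier in electronic energy above the minimum at the reactant end of the path at B3LYP-D3(BJ)/def2-SVP in the gas phase. The blind forecast of 27.0 kcal/mol for the barrier in electronic energy above the minimum at the reactant end of the path at B3LYP-D3(BJ)/def2-SVP in the gas phase came out 11.6 kcal/mol too high.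

How many stages does the path have? The blind forecast that the path would run in one stage holds: the path has a single stage.

Look at S3-C7 once more, on the other side of the saddle point: 97% into the stretch of the path in which the bonds change, the electronic energy at B3LYP-D3(BJ)/def2-SVP in the gas phase stands at 11.4 kcal/mol above the minimum at the reactant end of the path; S3-C7 is 2.78 Å long (bond order 0.07). At 97% of that stretch the path is not yet at its end: the energy there lies 8.1 kcal/mol above the minimum at the product end of the path. The step has a reaction energy of 3.3 kcal/mol in electronic energy between the minima at the two ends of the path at B3LYP-D3(BJ)/def2-SVP in the gas phase.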